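`CCOC(=O)c1ccc(/[N:4]=[CH:8]/[C:3](C)=[N+:9]=[N-:6])cc1`

An aryl ring with an ethyl ester group para to N4 sits on the imine nitrogen, one hydrogen sits on C8, and a methyl group sits on C3, as the reaction shows: `CCOC(=O)c1ccc(/[N:4]=[CH:8]/[C:3](C)=[N+:9]=[N-:6])cc1>>CCOC(=O)c1ccc(-[n:4]2[cH:8][c:3](C)[n:9][n:6]2)cc1`. As drawn, from left to right, this step is a ring closure of an alpha-diazoimine to a 1,2,3-triazole.

What is the molecule on the left? It is an open chain attached to the aryl ring at N4. N4 is doubly bonded to C8, C8 is singly bonded to C3, and C3 carries the diazo group. N9 is the central nitrogen of that group, with a formal positive charge, and N6 is its terminal nitrogen, with a formal negative charge. The chain runs N4, C8, C3, N9, N6, and its two ends are the atoms that meet.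

Which bond is new? N4-N6 forms, joining the imine nitrogen to the terminal nitrogen of the diazo group. It is the one bond of the drawing that forms, and none breaks.

Which drawn bonds change their order? In a Kekulé drawing of the product, N4-C8 and C3-N9 each drop to a single bond and C8-C3 rises to a double bond.

What is the molecule on the right? The ring of the product has five members, three nitrogens and two carbons, and the aryl ring is attached to it. The product is drawn with no formal charge. N4 now has three bonded neighbours: the aryl ring, C8 and N6.

The structures are the gas-phase ones throughout, and a solvent model is laid on them in single-point calculations; barriers are heights above the minimum at the reactant end of the path; barriers are told in electronic energy, at B3LYP-D3(BJ)/def2-SVP. This step's barrier stands at 6.7 kcal/mol in the gas phase and at 7.6 kcal/mol in a conductor-like polarizable continuum model of acetonitrile: the change of medium shifts the barrier by +0.9 kcal/mol. With 39 steps of this class counted, eight of ten shifts lie from +0.7 kcal/mol to +1.0 kcal/mol, around a median of +0.8 kcal/mol; this step is one of the counted; it lies within that span. When a further step of the class is taken up, the barrier in the gas phase plus 0.8 kcal/mol serves as the estimate of the one in the conductor-like model of acetonitrile; the margin that goes with the estimate is 0.2 kcal/mol, the span's greatest distance from the median; no error of a continuum model is in that margin, only the spread of the shift. Worked through for this step, 6.7 kcal/mol plus 0.8 kcal/mol equals 7.5 kcal/mol; in the conductor-like model of acetonitrile the calculation finds 7.6 kcal/mol, a distance of 0.1 kcal/mol, inside the margin; had nothing been added, 0.9 kcal/mol would lie between the two.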